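`CC(C)[N+:5](=[CH2:1])[B-:2](F)(F)[CH2:3]/[CH:7]=[CH:4]/C>>CC(C)[N:5]([CH2:1][C@H:4](C)[CH:7]=[CH2:3])[B:2](F)F`

`COC(OC)[N+:5](=[CH2:1])[B-:2](F)(F)[CH2:3]/[CH:7]=[CH:4]/C>>COC(OC)[N:5]([CH2:1][C@@H:4](C)[CH:7]=[CH2:3])[B:2](F)F`

As drawn, from left to right, either reaction is a transfer of the allyl group from boron to the imine carbon within the adduct of an allylborane with an imine, over a ring of six, giving an aminoborane.

Single change between the reactants: the group on N5. It is isopropyl in the isopropyl member, the first reaction, and dimethoxymethyl in the dimethoxymethyl member, the second, which means a carbon carrying two methoxy groups and a hydrogen. The rest of the reactant is drawn alike in both. N5 has a formal plus charge and a double bond to the methylene carbon C1. B2 has a formal minus charge, two fluorines, and single bonds to N5 and C3. From C3 the chain runs to C7 and then C4, which carries a methyl group, with a trans double bond between C7 and C4.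

Bonds, same for both: C4-C1 forms and C3-B2 breaks. C4-C7 drops to a single bond, C7-C3 rises to a double bond, and N5-C1 drops to a single bond.

Where the change sits: N5 is in the ring of reacting atoms but is an end of neither C4-C1 nor C3-B2. It stands next to C1 and next to B2, one end of each.

Products: aminoboranes, with no formal charges. N5 has three single bonds, to C1, to B2 and to the varied group, and B2 keeps its two fluorines. C1 links N5 to C4, a stereocentre bearing a hydrogen, the methyl group and C7, which is double-bonded to the terminal methylene C3.

No lower barrier is named where the two lie within 1.0 kcal/mol; the barriers are given in electronic energy, in the gas phase; one set of geometries, from B3LYP-D3(BJ)/def2-SVP, serves both levels; the zero of both barriers is the reactant at its lowest located minimum.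

The isopropyl member's barrier stands at 9.6 kcal/mol and the dimethoxymethyl member's at 3.7 kcal/mol at B3LYP/def2-SVP; between the two lies a gap of 5.9 kcal/mol, the dimethoxymethyl member being the lower.

At B3LYP-D3(BJ)/def2-SVP the barrier is 7.5 kcal/mol for the isopropyl member and 2.2 kcal/mol for the dimethoxymethyl member; the dimethoxymethyl member's is the lower by 5.3 kcal/mol.

The change from B3LYP/def2-SVP to B3LYP-D3(BJ)/def2-SVP moves the isopropyl member's barrier by -2.1 kcal/mol and the dimethoxymethyl member's by -1.5 kcal/mol; taken as the dimethoxymethyl member's barrier less the isopropyl member's, the gap is -5.9 kcal/mol at B3LYP/def2-SVP and -5.3 kcal/mol at B3LYP-D3(BJ)/def2-SVP, a move of 0.6 kcal/mol.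

Over 182 counted pairs, made of 134 reactions of this class, by size, the median move is 1.4 kcal/mol for a barrier and 0.4 kcal/mol for a gap, and eight gaps of ten move by 1.5 kcal/mol or less; taken over the 113 pairs whose gap is called at B3LYP/def2-SVP: the same order at B3LYP-D3(BJ)/def2-SVP in 99, the other order in none, too close to call in 14; this pair is among those counted.

If a further pair of this class is in question, the estimate of the gap at B3LYP-D3(BJ)/def2-SVP is the gap at B3LYP/def2-SVP, to within 1.5 kcal/mol in eight cases of ten; a single barrier is another matter: its median move, 1.4 kcal/mol, is at least twice the gap's, 0.4 kcal/mol; these numbers are on the change of level alone, not on how true either level is.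

Here the gap moves by 0.6 kcal/mol, which is within the allowance of 1.5 kcal/mol; and the order stands: the lower barrier is the dimethoxymethyl member's at B3LYP/def2-SVP and at B3LYP-D3(BJ)/def2-SVP.

How often such an estimate holds was counted on some computed cases of the class; for further cases it may hold less often.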